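`C/[C:3](c1ccc(C#N)cc1)=[S+:8]\[O-:9].C[C:7]#[C:5]Br`

Start with what sits on the atoms that react. C3 carries a methyl group and a benzene ring that holds a cyano group para to C3, and it is doubly bonded to S8, which bears a formal plus charge. S8 in turn holds O9, which bears a formal minus charge. In the other molecule a triple bond joins C7 and C5: C7 carries a methyl group, C5 a bromine. The reaction as drawn is `C/[C:3](c1ccc(C#N)cc1)=[S+:8]\[O-:9].C[C:7]#[C:5]Br>>C[C@:3]1(c2ccc(C#N)cc2)[S:8][O:9][C:5](Br)=[C:7]1C`. The step drawn here, read from left to right, is a 1,3-dipolar cycloaddition of a sulfine (a thiocarbonyl oxide) to an alkyne.

Reading the two sides against each other, the two new bonds are C3-C7 and O9-C5. The product is a five-membered ring. Walking round it one meets C3, S8, O9, C5 and C7. The bromine stays on C5 and the methyl group stays on C7. C3 keeps its methyl group and its aryl ring, and it now has four single bonds. C3-S8 drops to a single bond. C7-C5 is a double bond in the ring, where the left side has a triple bond. Both formal charges are gone on the right. The cyano group and the two methyl groups carry through the drawing unchanged.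

Now to the path, read from left to right. By bond order is meant the Wiberg bond order in the IAO basis, by charge the IAO charge. Barriers are counted from the complex of the two partners; unless something else is named they are given in electronic energy, in the gas phase, at B3LYP-D3(BJ)/def2-SVP. The path runs in one stage.

Look at the distance between C3 and C7 and the one between O9 and C5. At 2% of the stretch of the path in which the bonds change the electronic energy at B3LYP-D3(BJ)/def2-SVP in the gas phase is 13.9 kcal/mol above the complex of the two partners, with C3-C7 at 2.68 Å (bond order 0.05), O9-C5 at 2.51 Å (0.06).

Where does the transition state lie? The transition state comes at 37% of the stretch of the path in which the bonds change.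

How high does it stand? The climb to it comes out as a barrier of 22.2 kcal/mol in electronic energy above the complex of the two partners at B3LYP-D3(BJ)/def2-SVP in the gas phase. Beside it stands a barrier of 29.8 kcal/mol in electronic energy above the complex of the two partners at ωB97M-V/def2-TZVP//B3LYP-D3(BJ)/def2-SVP in the gas phase.

How far have the two forming bonds come there? The two forming bonds have made 28% of their change in bond order at the transition state, on average: by that measure (under 40% early, over 60% late) it is early; where it lies on the way, in per cent of the stretch, is another measure.

Then C3-C7 and O9-C5 once more, beyond the transition state. At 96% of the stretch of the path in which the bonds change the electronic energy at B3LYP-D3(BJ)/def2-SVP in the gas phase is 30.6 kcal/mol below the complex of the two partners, with C3-C7 at 1.69 Å (bond order 0.89), O9-C5 at 1.40 Å (1.02). Even so, at 96% of that stretch the path is not yet at its end: the energy there lies 20.0 kcal/mol above the minimum at the product end of the path. The step as a whole has a -50.6 kcal/mol reaction energy in electronic energy between the minima at the two ends of the path at B3LYP-D3(BJ)/def2-SVP in the gas phase. Oxidised sulfur needs a larger basis than def2-SVP. For steps of this kind the more reliable ωB97M-V/def2-TZVP puts the reaction energy about 8 kcal/mol higher than B3LYP-D3(BJ)/def2-SVP does, which would make it about -43 kcal/mol for this step.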